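We stand at the reactant end of the path, with the two partners on the board exactly as drawn: `C/[N:1]=[CH:9]\N.N[NH:5][CH:3]=O>>C[N:1]([C@@H:9](N)[CH:3]=O)[NH:5]N`. Let us take them one at a time. In `C/[N:1]=[CH:9]\N`, N1 carries a methyl group and a double bond to C9, and C9 carries an amino group. In `N[NH:5][CH:3]=O`, N5 carries an amino group and is joined to C3, the carbon of the formyl group. Nothing on the board links C9 to C3 or N1 to N5 here.

Now we read the other side of the arrow, `C[N:1]([C@@H:9](N)[CH:3]=O)[NH:5]N`. N1 carries the methyl group, N5 and C9, and C9 carries the amino group and C3. The formyl group has moved from N5 to C9, and the oxygen on C3 stays as it is. Reading the changes off the labels, we count that two bonds form and one breaks. C9-C3 is a new bond, N1-N5 is a new bond, and N5-C3 breaks. C9-N1 drops to a single bond. The reacting atoms are N1, C9, C3 and N5, and at the transition state they form a ring of four atoms.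

Two conventions go in the corner of the board. Energies are given in electronic energy at B3LYP-D3(BJ)/def2-SVP in the gas phase, unless something else is named, and a barrier is counted from the complex of the two partners. And by bond order is meant the Wiberg bond order in the IAO basis.

We put our finger on C3, the atom shared by C9-C3 and N5-C3: at 25% of the stretch of the path in which the bonds change the electronic energy at B3LYP-D3(BJ)/def2-SVP in the gas phase is 78.6 kcal/mol above the complex of the two partners, with C9-C3 at 2.00 Å (bond order 0.29), N1-N5 at 2.14 Å (0.18), N5-C3 at 1.51 Å (0.88).

Where on this stretch does the transition state lie? The transition state lies at 35% of the stretch of the path in which the bonds change.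

How high is that saddle point? The calculation gives an 84.2 kcal/mol barrier in electronic energy above the complex of the two partners at B3LYP-D3(BJ)/def2-SVP in the gas phase. Right beside it stands an 89.2 kcal/mol barrier in electronic energy above the complex of the two partners at ωB97M-V/def2-TZVP//B3LYP-D3(BJ)/def2-SVP in the gas phase.

How far have the bond changes come at the saddle point? Judged by how far the bond changes have come, the transition state is central.

Which of the two new bonds has come further there? At the transition state, N1-N5 is less advanced than C9-C3.

And how does the new bond at C3 compare with the old one at C3? At the transition state, N5-C3 is less advanced than C9-C3.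

What of N1-N5 and N5-C3, the two bonds that meet at N5? At the transition state, N1-N5 and N5-C3 are about equally far along.

Now we widen our view to the whole path. Do C9-C3 and N5-C3 change together, or one after the other? Along the path C9-C3 changes before N5-C3. C9-C3 reaches half of its change at 31% of the stretch of the path in which the bonds change, and N5-C3 reaches half of its change at 51% of that stretch. Along the path the bonds change in one stage.

Our finger now goes to N5, the atom shared by N1-N5 and N5-C3: at 99% of the stretch of the path in which the bonds change the electronic energy at B3LYP-D3(BJ)/def2-SVP in the gas phase is 41.8 kcal/mol above the complex of the two partners, with C9-C3 at 1.56 Å (bond order 0.91), N1-N5 at 1.42 Å (0.98), N5-C3 at 2.16 Å (0.18).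

The point at 99% of that stretch is not the path's end: its energy stands 8.2 kcal/mol above the minimum at the product end of the path. For the whole step the calculation finds a reaction energy of 33.6 kcal/mol in electronic energy between the minima at the two ends of the path at B3LYP-D3(BJ)/def2-SVP in the gas phase.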